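Start with what sits around the reacting atoms. The nucleophile is ethoxide, `CC[O-:1]`, with the negative charge on O1 and an ethyl group as its only substituent. The other partner is the epoxide `COC[C@H]1[CH2:4][O:7]1`. Its ring has three members: the oxygen O7, the methylene carbon C4, and a stereocentre that carries a methoxymethyl side chain. C4 itself carries only two hydrogens besides its two ring bonds. The ether oxygen of the side chain is separated from the ring by one methylene group and takes no part in the bond changes as drawn.

The product is `CC[O:1][CH2:4][C@H](COC)[O-:7]`. Reading one structure against the other, two bonds are involved. O1-C4 forms, which turns the ethoxide oxygen into an ether oxygen. C4-O7 breaks, which opens the ring and leaves the negative charge on O7, now an alkoxide on the stereocentre. The stereocentre keeps all four of its neighbours, and the attack goes to the methylene end of the ring.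

That leaves several things open. How high is the barrier? Where on the way from epoxide to open-chain alkoxide does the transition state lie? Is there anything between the two ends, or does the path run through in one go? And where do the two bonds stand at chosen points on the way?

Two conventions are needed to follow the path. For the energies, barriers are counted from the complex of the two partners; the geometries were optimised in that medium too; unless something else is named they are given in electronic energy, in a conductor-like polarizable continuum model of methanol, at B3LYP-D3(BJ)/ma-def2-SVP (with p functions on hydrogen). For the bonds, the bond orders are of Wiberg's kind, in the IAO basis.

On the question of anything between the two ends, the path has a single stage.

Now walk along it from the reactant end. The thing to look at on the way up is the distance from the ethoxide oxygen to the methylene carbon, set against the ring bond on the opposite side of that carbon: at 24% of the stretch of the path in which the bonds change the electronic energy at B3LYP-D3(BJ)/ma-def2-SVP (with p functions on hydrogen) in a conductor-like polarizable continuum model of methanol is 9.4 kcal/mol above the complex of the two partners, with O1-C4 at 2.33 Å (bond order 0.12), C4-O7 at 1.60 Å (0.77).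

The next thing to ask for is the top. In the calculation, the transition state comes at 41% of the stretch of the path in which the bonds change, and judged by how far the bond changes have come, the transition state is early. The top of the path stands for a barrier of 12.5 kcal/mol in electronic energy above the complex of the two partners at B3LYP-D3(BJ)/ma-def2-SVP (with p functions on hydrogen) in a conductor-like polarizable continuum model of methanol. A single-point energy on the same geometries yields a barrier of 13.7 kcal/mol in electronic energy above the complex of the two partners at ωB97M-V/def2-TZVP//B3LYP-D3(BJ)/ma-def2-SVP (with p functions on hydrogen) in a conductor-like polarizable continuum model of methanol.

How do the two bond changes sit on the path? For the new ether bond, O1-C4 is half changed at 57% of the stretch of the path in which the bonds change; for the ring bond, C4-O7 is half changed at 48% of that stretch.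

What remains is the product end. There the points of interest are the length of the new ether linkage, the gap between C4 and the departing oxygen, and the energy relative to the starting complex: at 97% of the stretch of the path in which the bonds change the electronic energy at B3LYP-D3(BJ)/ma-def2-SVP (with p functions on hydrogen) in a conductor-like polarizable continuum model of methanol is 15.5 kcal/mol below the complex of the two partners, with O1-C4 at 1.56 Å (bond order 0.86), C4-O7 at 2.26 Å (0.11).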